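A: Take `c1cncc([C@H:5]2[N:8]=[CH:2][CH2:1]2)c1>>c1cncc(/[CH:5]=[N:8]\[CH:2]=[CH2:1])c1`. The reactant is a four-membered ring. C5 carries a pyridine ring and one hydrogen, and it is bonded to N8 and to C1. C1 is a methylene group, C2 bears one hydrogen and is doubly bonded to N8, and N8 carries no substituent.

B: So the pyridine ring is the sole group on the ring, and it stands directly on a reacting atom. What has to change?

A: C1-C5 breaks. C1-C2 rises to a double bond. N8-C5 rises to a double bond. C2-N8 drops to a single bond. The chain that results runs C5, N8, C2, C1, with the pyridine ring still on C5. The step drawn here, read from left to right, is a four-electron ring opening of a 1-azetine.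

B: Then the saddle point is the place to look. How long is C1-C5 there, and what are the other three bonds doing meanwhile?

A: The optimised ring has C1-C5 measuring 1.57 Å at the reactant end of the path, and the saddle point has C1-C5 measuring 2.16 Å at the transition state. By bond order is meant the Wiberg bond order in the IAO basis, by charge the IAO charge, at B3LYP-D3(BJ)/def2-SVP. C1-C5 has covered 47% of the way to its product bond order at the transition state. In figures, the saddle point holds C1-C5 with a bond order of 0.53. Of the two bonds headed for double bonds, it has C1-C2 with a bond order of 1.32 and N8-C5 with a bond order of 1.30. The bond headed for a single bond stands as C2-N8 with a bond order of 1.61.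

B: Does charge shift on the two ends of the breaking bond, C1 and C5?

A: The reactant carries -0.29 e on C1 at the reactant end of the path and 0.01 e on C5. The saddle point carries -0.34 e on C1 at the transition state and 0.05 e on C5.

B: Where does this structure lie between the ring and the chain, and does anything interrupt the path on the way there?

A: The saddle point is central. As for the course of the reaction, the path has a single stage.

B: How high is the pass, then?

A: For the energies, the level is ωB97M-V/def2-TZVP//B3LYP-D3(BJ)/def2-SVP in the gas phase and the energies are given in free energy (low modes after Grimme, 1 atm), unless something else is named; a barrier is counted from the minimum at the reactant end of the path. Crossing the saddle point costs a barrier of 37.4 kcal/mol in free energy (low modes after Grimme, 1 atm) above the minimum at the reactant end of the path at ωB97M-V/def2-TZVP//B3LYP-D3(BJ)/def2-SVP in the gas phase.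

B: And where does the step end, once the chain has formed?

A: The open chain `C=C/N=C\c1cccnc1` closes the step with a -3.0 kcal/mol reaction energy in free energy (low modes after Grimme, 1 atm) between the minima at the two ends of the path at ωB97M-V/def2-TZVP//B3LYP-D3(BJ)/def2-SVP in the gas phase.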